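What is the barrier of this step, and which numbers can stand for one and the same saddle point?

In `COC(=O)[C:8](=[CH2:2])[CH2:7][O:5][S@:3](=O)C(C)(C)C>>COC(=O)[C:8]([CH2:2][S:3](=O)(C(C)(C)C)=[O:5])=[CH2:7]`, C2-S3 has to form and C7-O5 has to break. As drawn, from left to right, this step is a [2,3] rearrangement of an allyl sulfinate to an allyl sulfone. C8 carries the ester group, and S3 carries the tert-butyl group and a further oxygen. Along the chain from C2 through C8 and C7 to O5 and S3, the new bond C2-S3 closes the loop. At the transition state the reacting atoms form a ring of five atoms. Between the two drawn structures, C2-C8 drops to a single bond, while C8-C7 and O5-S3 each rise to a double bond.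

Three questions are open. How high does the saddle point stand? What becomes of that figure as one kind of energy replaces another? From which starting point is it counted?

Throughout, unless the sentence names something else, read every energy as electronic energy at ωB97M-V/def2-TZVP on geometries from B3LYP-D3(BJ)/def2-SVP in the gas phase and every barrier as measured from the reactant at its lowest located minimum. The bare electronic energy comes first: the step faces a barrier that comes to 32.2 kcal/mol above the reactant at its lowest located minimum, in electronic energy at ωB97M-V/def2-TZVP//B3LYP-D3(BJ)/def2-SVP in the gas phase. With zero-point energy included, the calculation finds a barrier that comes to 31.1 kcal/mol above the reactant at its lowest located minimum, in electronic energy with zero-point energy at ωB97M-V/def2-TZVP//B3LYP-D3(BJ)/def2-SVP in the gas phase.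

The enthalpy of activation is the difference in heat content between the transition state and the reactant at constant pressure. For this step it appears as a barrier that comes to 30.8 kcal/mol above the reactant at its lowest located minimum, in enthalpy at ωB97M-V/def2-TZVP//B3LYP-D3(BJ)/def2-SVP in the gas phase. The barrier, counted from the reactant at its lowest located minimum, falls by 1.4 kcal/mol when enthalpy takes the place of electronic energy at B3LYP-D3(BJ)/def2-SVP in the gas phase.

Free energy is the next kind to consider, and the harmonic treatment yields a barrier that comes to 31.9 kcal/mol above the reactant at its lowest located minimum, in free energy (harmonic, 1 atm) at ωB97M-V/def2-TZVP//B3LYP-D3(BJ)/def2-SVP in the gas phase. The barrier, counted from the reactant at its lowest located minimum, moves by 0.3 kcal/mol when free energy (harmonic, 1 atm) takes the place of electronic energy at B3LYP-D3(BJ)/def2-SVP in the gas phase: the two values count as about the same. The treatment of the low modes comes next, with a barrier that comes to 31.7 kcal/mol above the reactant at its lowest located minimum, in free energy (low modes after Grimme, 1 atm) at ωB97M-V/def2-TZVP//B3LYP-D3(BJ)/def2-SVP in the gas phase. The barrier, counted from the reactant at its lowest located minimum, moves by 0.5 kcal/mol when free energy (low modes after Grimme, 1 atm) takes the place of electronic energy at B3LYP-D3(BJ)/def2-SVP in the gas phase: the two values count as about the same.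

What about the standard state? The harmonic route now stands at a barrier that comes to 31.9 kcal/mol above the reactant at its lowest located minimum, in free energy (harmonic, 1 M) at ωB97M-V/def2-TZVP//B3LYP-D3(BJ)/def2-SVP in the gas phase. The route with treated low modes arrives at a barrier that comes to 31.7 kcal/mol above the reactant at its lowest located minimum, in free energy (low modes after Grimme, 1 M) at ωB97M-V/def2-TZVP//B3LYP-D3(BJ)/def2-SVP in the gas phase.

The starting point remains. Every figure so far uses the zero named at the outset. The minimum at the reactant end of the path is a starting point of its own, and the count from there gives a barrier that comes to 32.2 kcal/mol above the minimum at the reactant end of the path, in electronic energy at ωB97M-V/def2-TZVP//B3LYP-D3(BJ)/def2-SVP in the gas phase.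

Where does the step lead? The step has a reaction energy that comes to -12.3 kcal/mol between the minima at the two ends of the path, in electronic energy at ωB97M-V/def2-TZVP//B3LYP-D3(BJ)/def2-SVP in the gas phase. It also has a reaction energy that comes to 1.6 kcal/mol between the minima at the two ends of the path, in electronic energy at B3LYP-D3(BJ)/def2-SVP in the gas phase.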